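The forecaster thought at once of a six-membered ring closing in a single cycloaddition step. To set the scene from the drawn structures alone: partner A is `[CH2:4]=[C:2](Cl)[CH:8]=[O:9]`, which bears C2, C4, C8 and O9, and partner B is `[CH:7]1=[CH:1]OCCC1`, which bears C1 and C7. In the labelled form the reaction is `Cl[C:2](=[CH2:4])[CH:8]=[O:9].C1CO[CH:1]=[CH:7]C1>>Cl[C:2]1=[CH:8][O:9][C@H:7]2CCCO[C@H:1]2[CH2:4]1`. Two bonds are new in the product. C4-C1 forms between the methylene end of partner A and the ring carbon of partner B that carries the ring oxygen. O9-C7 forms between the aldehyde oxygen and the neighbouring alkene carbon. The chlorine stays on C2, and the product holds two fused six-membered rings.

The forecaster reasoned that the chlorine and the aldehyde group would make the one molecule poor in electrons, and that the ring oxygen would make the other rich in them. It reasoned that the two should therefore suit each other for a polarised ring closure. The forecaster judged the drawn regiochemistry to be the less natural one, since the strongest pairing of the termini would be that of C7 with C4. It expected the charge separation to be muted for this reason, so that the two new bonds should be made to a like degree. The carbon-carbon contact was expected to be the somewhat longer of the two distances. For the climb, the forecaster pictured a bimolecular cycloaddition with some electronic push, paid from a complex already formed, and it thought that the regiochemistry would add a penalty. The saddle point should lie about midway along the path.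

The calculation locates a saddle point in which the reacting atoms form a ring of six atoms, in the exo arrangement. The carbon-carbon contact comes up for inspection at the outset, and the optimised structure has a C4-C1 distance of 1.93 Å at the transition state. The forecast of 2.20 Å for C4-C1 came out 0.27 Å too long. At the end of the path this contact settles to a C4-C1 distance of 1.54 Å at the product end of the path. The contact to oxygen is the other geometric item, and here the saddle point shows an O9-C7 distance of 2.23 Å at the transition state. On this distance, the forecast of 2.08 Å for O9-C7 came out 0.15 Å too short, which counts as a hit. The guess that the carbon-carbon contact would be the longer of the two, however, did not hold.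

Lengths of bonds between different elements are awkward to set side by side, and bond orders give a common scale. By way of convention, the charges are IAO charges and the bond orders are of Wiberg's kind, in the IAO basis, at B3LYP-D3(BJ)/def2-SVP. On that scale, C4-C1 has covered 54% of the way to its product bond order at the transition state, whereas O9-C7 has covered 29% of the way to its product bond order. The two new bonds are thus made less evenly than the forecaster expected. For the pair as a whole, the two forming bonds have made 42% of their change in bond order on average. Regarding the place of the saddle point on the path: the blind forecast that the transition state would be central holds: the saddle point is central.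

The shift of electrons between the two molecules can be read from the same analysis: partner A has taken up 0.24 e of charge at the transition state. The frontier orbitals are the next item, and here the gap from the HOMO of partner B to the LUMO of partner A at B3LYP-D3(BJ)/def2-SVP, 3.6 eV, is smaller than the gap from the HOMO of partner A to the LUMO of partner B at B3LYP-D3(BJ)/def2-SVP, 8.5 eV.

What remains is the height of the climb. For the energies, the level is ωB97M-V/def2-TZVP//B3LYP-D3(BJ)/def2-SVP in the gas phase and the energies are given in free energy (low modes after Grimme, 1 M), unless something else is named; a barrier is counted from the complex of the two partners. The cost of bending each molecule into its shape at the saddle point has been evaluated, and the electronic distortion energy of partner B at B3LYP-D3(BJ)/def2-SVP in the gas phase, 14.0 kcal/mol, is smaller than that of partner A, 20.1 kcal/mol. The choice of functional has its own effect on the free-energy barrier: keeping the structures of the saddle point and of the minima on both sides as B3LYP-D3(BJ)/def2-SVP gave them, the barrier in free energy (low modes after Grimme, 1 M) above the complex of the two partners in the gas phase is 30.6 kcal/mol at B3LYP-D3(BJ)/def2-SVP, 32.5 kcal/mol at M06-2X/6-31G(d), 28.1 kcal/mol at PBE0-D3(BJ)/def2-TZVP, 33.5 kcal/mol at ωB97X-D/def2-SVP and 35.0 kcal/mol at ωB97M-V/def2-TZVP. Across the whole step the computation finds a reaction energy in free energy (low modes after Grimme, 1 M) between the minima at the two ends of the path at ωB97M-V/def2-TZVP//B3LYP-D3(BJ)/def2-SVP in the gas phase that comes to -16.8 kcal/mol. The reference value for the climb is a 35.0 kcal/mol barrier in free energy (low modes after Grimme, 1 M) above the complex of the two partners at ωB97M-V/def2-TZVP//B3LYP-D3(BJ)/def2-SVP in the gas phase. Against this value, the blind forecast of 23.5 kcal/mol for the barrier in free energy (low modes after Grimme, 1 M) above the complex of the two partners at ωB97M-V/def2-TZVP//B3LYP-D3(BJ)/def2-SVP in the gas phase came out 11.5 kcal/mol too low.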